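In `[CH:3]#[N+:9][NH-:4].C=CC[CH:6]=[CH2:1]>>C=CC[C@@H:6]1[NH:4][N:9]=[CH:3][CH2:1]1` the two bonds to be made are C3-C1 and N4-C6. The step drawn here, read from left to right, is a 1,3-dipolar cycloaddition of a nitrile imine to an alkene. One molecule, `[CH:3]#[N+:9][NH-:4]`, is a chain of three heavy atoms: C3, N9 and N4. C3 is joined to N9 by a triple bond and carries one hydrogen. N9 stands in the middle, with a formal positive charge and no hydrogen. N4 carries one hydrogen and a formal negative charge. The two ends of this chain carry nothing beyond those hydrogens. The other molecule, `C=CC[CH:6]=[CH2:1]`, is a chain of five carbons with a double bond at each end. The double bond that reacts is C1-C6. C1 is a methylene end with two hydrogens, and C6 carries one hydrogen and an allyl group. The double bond of that allyl group is drawn unchanged on both sides of the arrow. No bond is broken outright in the drawing: C3-N9 drops to a double bond, and C1-C6 drops to a single bond. N9-N4 is drawn as a single bond in both structures. The product, `C=CC[C@@H:6]1[NH:4][N:9]=[CH:3][CH2:1]1`, holds a new ring of five atoms, closed by the two new bonds. In that ring C1 is a methylene between C3 and C6, and C3 keeps its hydrogen. N4 keeps its hydrogen too, and the formal charges on N4 and N9 are gone. C6 now bears N4 and is a stereocentre as drawn, with the allyl group still on it. Geometries from B3LYP-D3(BJ)/def2-SVP; on them electronic energies in the gas phase, barriers from the separated molecules. The barrier of this step: 4.8 kcal/mol at B3LYP-D3(BJ)/def2-SVP; 7.0 kcal/mol at B3LYP-D3(BJ)/def2-TZVP; the move, +2.2 kcal/mol. The 173 steps of its class computed alike show +2.6 kcal/mol in the median for that change, eight of ten between +2.1 kcal/mol and +3.9 kcal/mol: this step lies inside that span. In eight of ten or more of these steps the class's median, added to the barrier at B3LYP-D3(BJ)/def2-SVP, gave the barrier at B3LYP-D3(BJ)/def2-TZVP to within 1.3 kcal/mol: on a next step of the class computed alike allow for that much. For this step the sum is 7.4 kcal/mol and the barrier at B3LYP-D3(BJ)/def2-TZVP 7.0 kcal/mol: 0.4 kcal/mol apart, within the allowance; without the median added the miss is 2.2 kcal/mol; this step is itself among the 173 steps counted.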